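`COC[C:3](=[O:9])[CH:8]=[C:7]=[O:1].C[CH:10]=[O:2]>>COC[C:3]1=[CH:8][C:7](=[O:1])[O:2][C@H:10](C)[O:9]1`

`c1ccc(O[C:3]([CH:8]=[C:7]=[O:1])=[O:9])cc1.C[CH:10]=[O:2]>>C[C@@H:10]1[O:9][C:3](Oc2ccccc2)=[CH:8][C:7](=[O:1])[O:2]1`

The two reactions shown share their class: either one, taken from left to right as drawn, is a [4+2] cycloaddition of an alpha-oxoketene with a carbonyl compound to a 1,3-dioxin-4-one.

One group separates these two reactions: the methoxymethyl member has a methoxymethyl group on C3, and the phenoxy member has a phenoxy group there. As a synthetic chemist, I start with what goes in. The left-hand side of each reaction holds two molecules, an alpha-oxoketene and acetaldehyde. In the alpha-oxoketene, C3 has a double bond to O9 and a single bond to C8, while C8 has a double bond to C7. In acetaldehyde, C10 has a double bond to O2.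

What comes out is one molecule, a six-membered ring. Its ring atoms are C3, C8, C7, O2, C10 and O9, and O1 stays outside the ring on C7. The right-hand side has two new bonds, O9-C10 and C7-O2. O9-C3, C8-C7 and C10-O2 each drop to a single bond, and C3-C8 rises to a double bond.

On both sides, the changed group sits directly on C3, an atom whose bonds change. In the methoxymethyl member, its methylene carbon is bonded to C3, and its ether oxygen is one atom further off. In the phenoxy member, its oxygen is bonded to C3, and the benzene ring is one atom further off.

Only the level changes; the reaction energies stay electronic and in the gas phase; structures are not part of the comparison: reactants and products are those optimised at B3LYP-D3(BJ)/def2-SVP for both levels; right-hand side less left-hand side, taken between the separate, relaxed molecules of the two sides: that is either member's reaction energy; lower means more negative or less positive, and a lower member is named only where the two differ by more than 1.0 kcal/mol.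

For the reaction energy at B3LYP/def2-SVP the calculation returns -26.1 kcal/mol for the methoxymethyl member and -17.1 kcal/mol for the phenoxy member; the difference comes to 9.0 kcal/mol, and the lower value belongs to the methoxymethyl member.

At B3LYP-D3(BJ)/def2-SVP the reaction energy of the methoxymethyl member is -30.5 kcal/mol and that of the phenoxy member -22.0 kcal/mol, so that the methoxymethyl member lies 8.5 kcal/mol lower.

The phenoxy member's reaction energy less the methoxymethyl member's equals the energy of an exchange on paper, in which the phenoxy member's reaction runs forwards and the methoxymethyl member's backwards.

From B3LYP/def2-SVP to B3LYP-D3(BJ)/def2-SVP, -4.4 kcal/mol is the shift of the methoxymethyl member's reaction energy and -4.9 kcal/mol that of the phenoxy member's; the difference reads +9.0 kcal/mol at B3LYP/def2-SVP and +8.5 kcal/mol at B3LYP-D3(BJ)/def2-SVP and so changes by 0.5 kcal/mol.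

Within the class (824 counted pairs from 468 reactions), the median sizes are 5.6 kcal/mol for the shift of a reaction energy and 0.5 kcal/mol for the change of a difference; in eight pairs out of ten the change stays at 1.1 kcal/mol or less; 568 pairs can be ranked at B3LYP/def2-SVP, and at B3LYP-D3(BJ)/def2-SVP the ranking is unchanged in 499, reversed in 1 and lost, as too close, in 68; that count includes this pair.

In the case of one more pair from this class, take the difference at B3LYP-D3(BJ)/def2-SVP to be its value at B3LYP/def2-SVP: within 1.1 kcal/mol of that value eight times out of ten; of the 568 ranked pairs the ranking survives in 499; the 0.5 kcal/mol of a difference compares with 5.6 kcal/mol for a reaction energy on its own: at least double; whether either level is right in itself, these counts do not say.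

Carried over unchanged, this pair's difference would be off by 0.5 kcal/mol, within the 1.1 kcal/mol allowed; the ranking is the same both times: the methoxymethyl member lies lower at B3LYP/def2-SVP and at B3LYP-D3(BJ)/def2-SVP.

How often such an estimate holds was counted on some computed cases of the class; for further cases it may hold less often.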